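Faced with `CCC[C@H:8]([CH:3]=[CH2:7])[O:9][C:1](C)=[NH:5]>>CCC/[CH:8]=[CH:3]/[CH2:7][NH:5][C:1](C)=[O:9]`, the forecaster reasoned from the amide on the right-hand side.

As drawn, from left to right, this step is a [3,3]-sigmatropic rearrangement of an allylic imidate to an amide (the Overman type).

On the left, C8 carries the propyl chain, O9 and the vinyl group made of C3 and C7. O9 is joined to C1, which bears a methyl group and a double bond to N5. On the right, N5 is joined to C7, and the double bond of the carbon chain lies between C8 and C3. So N5-C7 forms and O9-C8 breaks. C1-O9 rises to a double bond and N5-C1 drops to a single bond. C8-C3 rises to a double bond and C3-C7 drops to a single bond. Reading along the chain N5, C1, O9, C8, C3, C7 gives six atoms, and the new bond joins the two ends of that chain.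

The forecaster expected a strongly exothermic step because an amide would be far more stable than an imidate. The forecaster concluded that the transition state would be early. It pictured the O9-C8 bond as stretched but still present at that point. It expected the N5-C7 distance to be still rather long. The forecaster guessed a figure for each of those two distances. The forecaster reasoned from the lack of any catalyst toward a figure for the barrier.

What does the calculation say? Here the level is ωB97M-V/def2-TZVP//B3LYP-D3(BJ)/def2-SVP in the gas phase, energies are told in electronic energy with zero-point energy and a barrier is measured from the reactant at its lowest located minimum, save where something else is named. The step as a whole comes with a -15.5 kcal/mol reaction energy in electronic energy with zero-point energy between the reactant and the product, each at its lowest located minimum at ωB97M-V/def2-TZVP//B3LYP-D3(BJ)/def2-SVP in the gas phase.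

Now the height of the climb. Level after level on the same structures (the saddle point and the minima on both sides, from B3LYP-D3(BJ)/def2-SVP), the barrier in electronic energy with zero-point energy above the reactant at its lowest located minimum in the gas phase reads 33.6 kcal/mol at B3LYP-D3(BJ)/def2-SVP, 39.8 kcal/mol at M06-2X/6-311+G(d,p), 36.9 kcal/mol at PBE0-D3(BJ)/def2-SVP, 40.1 kcal/mol at ωB97X-D/def2-SVP and 38.3 kcal/mol at ωB97M-V/def2-TZVP. The blind forecast of 29.0 kcal/mol for the barrier in electronic energy with zero-point energy above the reactant at its lowest located minimum at ωB97M-V/def2-TZVP//B3LYP-D3(BJ)/def2-SVP in the gas phase was 9.3 kcal/mol too low.

Next come the distances. For the bond that breaks, the path opens with O9-C8 measuring 1.43 Å at the reactant end of the path. The calculation then gives O9-C8 measuring 1.95 Å at the transition state. The forecast of 2.00 Å for O9-C8 was 0.05 Å too long, which counts as a hit. The bond that forms ends the path as N5-C7 measuring 1.45 Å at the product end of the path. At the saddle point the optimised structure has N5-C7 measuring 2.18 Å at the transition state. The forecast of 2.10 Å for N5-C7 was 0.08 Å too short, which counts as a hit.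

The saddle point itself carries a single imaginary frequency of 435i cm-1, and the reacting atoms form a ring of six atoms in a chair. The path has a single stage. The motion across the saddle point is shared out between the two bonds: N5-C7 makes up 52% of the stretching of the two forming and breaking bonds in the imaginary mode, and O9-C8 makes up 48% of the stretching of the two forming and breaking bonds in the imaginary mode.

By bond order is meant the Wiberg bond order in the IAO basis, by charge the IAO charge, at B3LYP-D3(BJ)/def2-SVP. On the atoms, O9 goes with a charge of -0.34 e on O9 at the reactant end of the path and a charge of -0.48 e on O9 at the transition state. The end carbon of the vinyl group goes with a charge of -0.29 e on C7 at the reactant end of the path and a charge of -0.15 e on C7 at the transition state.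

How far has each bond come at the saddle point? The two bonds that form and break show an N5-C7 bond order of 0.31 and an O9-C8 bond order of 0.39. The two bonds drawn double on the left show an N5-C1 bond order of 1.55 and a C3-C7 bond order of 1.54. The two bonds drawn double on the right show a C1-O9 bond order of 1.34 and a C8-C3 bond order of 1.36.

Put as progress, N5-C7 stands at 32% of its change in bond order, and O9-C8 stands at 58% of its change in bond order. On average the two forming and breaking bonds stand at 45% of their change in bond order. The blind forecast that the transition state would be early does not hold: this is a central transition state.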